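A: Both reactants, `CN(C)C(=O)C[CH2:3][C:4](=O)[N:5]=[N+:7]=[N-:6]` and `[N-:6]=[N+:7]=[N:5][C:4](=O)[CH2:3]COc1ccccc1`, are acyl azides. In each, the methylene carbon C3 sits on the carbonyl carbon C4, and C4 carries the azide chain through N5. As drawn, C3-N5 forms, C3-C4 breaks, N5-N7 breaks, C4-N5 rises to a double bond and N6-N7 rises to a triple bond, giving an isocyanate and dinitrogen.

B: Where does the one change sit?

A: On the carbon beyond C3, which is no reacting atom. The dimethylcarbamoyl member has its amide carbonyl carbon attached there, and the phenoxy member has its ether oxygen attached there.

B: What would one expect from the structures alone?

A: The forecaster reasoned that C3 would carry some positive character as it migrates. It thought the phenoxy oxygen would pull harder through the bonds than the amide carbonyl carbon. The phenoxy member should then migrate less readily. The amide oxygen might also donate to the acyl carbon in the reactant and offset part of that effect. The forecaster concluded that the dimethylcarbamoyl member would have the lower barrier and guessed a value for the gap. Energies are given in electronic energy at ωB97M-V/def2-TZVP//B3LYP-D3(BJ)/def2-SVP in the gas phase, unless something else is named, and a barrier is counted from the reactant at its lowest located minimum. The blind forecast that the dimethylcarbamoyl member would have the lower barrier does not hold: the barrier in electronic energy above the reactant at its lowest located minimum at ωB97M-V/def2-TZVP//B3LYP-D3(BJ)/def2-SVP in the gas phase for the dimethylcarbamoyl member, 30.2 kcal/mol, is higher than that for the phenoxy member, 27.1 kcal/mol. On the size of the gap, the blind forecast of 1.0 kcal/mol for the gap by which the dimethylcarbamoyl member would lie below the other, both barriers taken in electronic energy above the reactant at its lowest located minimum at ωB97M-V/def2-TZVP//B3LYP-D3(BJ)/def2-SVP in the gas phase, came out 4.1 kcal/mol too large.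

B: Put as one figure, from member to member?

A: In the calculation, the barrier in electronic energy above the reactant at its lowest located minimum at ωB97M-V/def2-TZVP//B3LYP-D3(BJ)/def2-SVP in the gas phase of the dimethylcarbamoyl member lies 3.1 kcal/mol above that of the phenoxy member.

B: Now the transition states. The group stands on the neighbour of C3. What of the bonds at C3, and of N5-N7?

A: By bond order is meant the Wiberg bond order in the IAO basis, at B3LYP-D3(BJ)/def2-SVP. The transition state is early in both members. The two members are about the same in the C3-N5 distance, the C3-C4 distance, the N5-N7 distance, the share of its change in bond order that C3-N5 has made, the share of its change in bond order that C3-C4 has made and the share of its change in bond order that N5-N7 has made, all at the transition state.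

B: And within each member, how do these bonds stand against one another?

A: At the transition state of the dimethylcarbamoyl member, N5-N7 is further along than C3-N5, and N5-N7 is further along than C3-C4 at the transition state of the dimethylcarbamoyl member. The other member reads this way: at the transition state of the phenoxy member, N5-N7 is further along than C3-N5, and at the transition state of the phenoxy member, C3-C4 is less advanced than N5-N7.

B: Where does the step end?

A: Computed from reactant to products, the reaction energy in electronic energy between the separate, relaxed molecules of the two sides at ωB97M-V/def2-TZVP//B3LYP-D3(BJ)/def2-SVP in the gas phase for the dimethylcarbamoyl member, -51.5 kcal/mol, is higher than that for the phenoxy member, -54.4 kcal/mol.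

B: And the barriers at the level of the geometries?

A: There, the barrier in electronic energy above the reactant at its lowest located minimum at B3LYP-D3(BJ)/def2-SVP in the gas phase for the phenoxy member, 35.6 kcal/mol, is lower than that for the dimethylcarbamoyl member, 38.7 kcal/mol.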